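Let us begin with what is drawn on the board. In `C=CC[N+:2](=[CH2:5])[O-:3]` the nitrogen N2 carries an allyl group, the oxygen O3 with its formal negative charge, and the methylene end C5, which bears only hydrogens. In `c1ccc([C:8]#[CH:7])nc1` the two alkyne carbons differ: C8 carries the pyridine ring, joined through the ring carbon next to the ring nitrogen, and C7 carries a single hydrogen. So the nitrone brings two ends, C5 and O3, the alkyne brings two ends, C7 and C8, and there are two ways to pair them.

On the first path, substituted carbon at carbon, C5-C8 forms and O3-C7 forms, giving `C=CC[N:2]1[CH2:5][C:8](c2ccccn2)=[CH:7][O:3]1`. On the second path, substituted carbon at oxygen, C5-C7 forms and O3-C8 forms, giving `C=CC[N:2]1[CH2:5][CH:7]=[C:8](c2ccccn2)[O:3]1`. On both, C5-N2 drops to a single bond and the alkyne bond between C7 and C8 drops to a double bond. On each path the reacting atoms form a ring of five atoms at the transition state.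

Which pairing should we bet on? The forecaster reasoned that the nitrone would be the electron-rich partner, with its largest orbital coefficient on oxygen. The forecaster thought that the pyridine ring would withdraw electrons from the alkyne and put the largest coefficient of its empty orbital on C7. It reasoned, mistakenly, that orbital matching should then pair O3 with C8 and C5 with C7; matching the largest coefficients in fact pairs O3 with C7. It argued that the pyridine-bearing carbon should also sit better beside the small oxygen than beside C5. The forecaster expected that the substituted carbon at oxygen path would have the lower barrier.

Now the two barriers: barriers are counted from the separated molecules; unless something else is named they are given in electronic energy, in the gas phase, at ωB97M-V/def2-TZVP//B3LYP-D3(BJ)/def2-SVP. The blind forecast that the substituted carbon at oxygen path would have the lower barrier does not hold: the barrier in electronic energy above the separated molecules at ωB97M-V/def2-TZVP//B3LYP-D3(BJ)/def2-SVP in the gas phase on the substituted carbon at carbon path, 10.0 kcal/mol, and that on the substituted carbon at oxygen path, 10.8 kcal/mol, are about the same.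

Setting the two heights next to each other, the barrier in electronic energy above the separated molecules at ωB97M-V/def2-TZVP//B3LYP-D3(BJ)/def2-SVP in the gas phase of the substituted carbon at oxygen path and that of the substituted carbon at carbon path lie 0.8 kcal/mol apart, which counts as about the same. The substituted carbon at carbon path and the substituted carbon at oxygen path lie too close to name a winner.

Next we look inside the two saddle points, and we fix our terms for that: charges are IAO charges and bond orders are Wiberg bond orders in the IAO basis, at B3LYP-D3(BJ)/def2-SVP. How far along is each path at its saddle point? The transition state is early in both paths. The two paths are about the same in the mean share of their change in bond order that the two forming bonds have made, the charge on C5 and the charge on O3, all at the transition state.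

Now for the balance between the two forming bonds. The synchronicity at the transition state of the substituted carbon at carbon path, 0.96, is larger than that at the transition state of the substituted carbon at oxygen path, 0.67. We can name the bonds on the board: at the transition state of the substituted carbon at carbon path, C5-C8 and O3-C7 are about equally far along, while at the transition state of the substituted carbon at oxygen path, C5-C7 is further along than O3-C8.

Let us turn to the alkyne carbons themselves. The first path shows C8 with a charge of -0.11 e at the transition state of the substituted carbon at carbon path and C7 with a charge of -0.14 e. The second path shows C7 with a charge of -0.22 e at the transition state of the substituted carbon at oxygen path and C8 with a charge of 0.00 e.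

As for the two products, the reaction energy in electronic energy between the separate, relaxed molecules of the two sides at ωB97M-V/def2-TZVP//B3LYP-D3(BJ)/def2-SVP in the gas phase on the substituted carbon at carbon path, -54.6 kcal/mol, and that on the substituted carbon at oxygen path, -55.0 kcal/mol, are about the same.

We can also ask how the gap looks with the geometry method alone. The barrier in electronic energy above the separated molecules at B3LYP-D3(BJ)/def2-SVP in the gas phase on the substituted carbon at carbon path, 4.8 kcal/mol, is higher than that on the substituted carbon at oxygen path, 3.6 kcal/mol.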